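What could the forecaster see? It had two structures, the bonds that change, the level and the medium. What it could not see was any number of the calculation. The structures themselves are plain enough. Partner A is `CO[C:4](C)=[C:7]=O`, which bears C4 and C7, and partner B is `[O:5]=[CH:6]CF`, which bears O5 and C6. C4 bears a methoxy group and a methyl group, and C7 is double-bonded to C4 and to an oxygen atom. C6 bears a fluoromethyl group and is double-bonded to O5. The product holds a four-membered ring. C4-C6 forms and C7-O5 forms. C4-C7 drops to a single bond, and C6-O5 drops to a single bond.

What can be reasoned from this alone? The forecaster reasoned that the two new bonds would progress very unevenly. It argued that C7 should be strongly electrophilic, so a lone pair on O5 should attack it first. C7-O5 was therefore expected to be clearly forming at the transition state. C4-C6 was expected to be still long, since C4 would have to swing in and C6 would have to pyramidalize.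

The forecaster thought that the methoxy group would make C4 more nucleophilic and C7 less electrophilic. It thought that the fluoromethyl group would make C6 a better acceptor and O5 a slightly weaker donor. It judged that these effects would roughly offset. It expected a barrier typical of an unassisted ring closure of this kind, since no acid or metal would be there to polarize the carbonyl group. The forecaster concluded that one advanced bond and one lagging bond would place the transition state centrally between reactants and product.

Each of these claims needs its number, and a height means nothing until the scale is fixed: energies are given in electronic energy at ωB97X-D/def2-SVP//B3LYP-D3(BJ)/def2-SVP in the gas phase, unless something else is named, and a barrier is counted from the complex of the two partners. Does the step release energy at all? The calculation arrives at a reaction energy in electronic energy between the minima at the two ends of the path at ωB97X-D/def2-SVP//B3LYP-D3(BJ)/def2-SVP in the gas phase that comes to -43.6 kcal/mol. How many stages lie between the two ends? The path has a single stage. What is the climb made of? The 24.0 kcal/mol of electronic energy to distort partner A, the 5.8 kcal/mol of electronic energy to distort partner B and the electronic interaction energy of -16.7 kcal/mol between them add up to the barrier of 13.1 kcal/mol in electronic energy above the separated molecules at B3LYP-D3(BJ)/def2-SVP in the gas phase. Which pair of frontier orbitals lies closer in energy? The gap from the HOMO of partner B to the LUMO of partner A at B3LYP-D3(BJ)/def2-SVP, 6.2 eV, is larger than the gap from the HOMO of partner A to the LUMO of partner B at B3LYP-D3(BJ)/def2-SVP, 4.6 eV. The height that remains to be settled is the one counted from the complex, and there the calculation yields a barrier of 23.4 kcal/mol in electronic energy above the complex of the two partners at ωB97X-D/def2-SVP//B3LYP-D3(BJ)/def2-SVP in the gas phase. The blind forecast of 31.0 kcal/mol for the barrier in electronic energy above the complex of the two partners at ωB97X-D/def2-SVP//B3LYP-D3(BJ)/def2-SVP in the gas phase lies 7.6 kcal/mol over the calculated value.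

Now the geometry of the saddle point, one bond at a time. For the carbon-carbon bond, the optimised structures give C4-C6 at 2.55 Å at the transition state, against C4-C6 at 1.55 Å at the product end of the path. The blind forecast of 2.30 Å for C4-C6 at the transition state is 0.25 Å shorter than the calculated value. For the carbon-oxygen bond, the same structures give C7-O5 at 1.64 Å, against C7-O5 at 1.36 Å at the product end of the path. The blind forecast of 1.85 Å for C7-O5 at the transition state is 0.21 Å longer than the calculated value.

A length alone does not say how much bond stands at that distance, and a second measure has to be brought in. Here the bond orders are of Wiberg's kind, in the IAO basis and the charges are IAO charges, at B3LYP-D3(BJ)/def2-SVP. The two new bonds carry a bond order of 0.25 for C4-C6 at the transition state and a bond order of 0.57 for C7-O5. The two old bonds carry a bond order of 1.33 for C4-C7 and a bond order of 1.39 for C6-O5. How far has each new bond come along its way? C4-C6 has covered 26% of the way to its product bond order, and C7-O5 has covered 53% of the way to its product bond order. What does the pair come to on average? On average the two forming bonds stand at 40% of their change in bond order. The blind forecast that the transition state would be central does not hold: the saddle point is early.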